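Question: in the step `[H]/[N:1]=[C:4](\N)[CH2:7][C:8](=C)C.[H][H]>>C=[C:8](C)[C:4](N)([NH2:1])[CH3:7]`, where partner A is `[H][H]`, which bears Ha and Hb, and partner B is `[H]/[N:1]=[C:4](\N)[CH2:7][C:8](=C)C`, which bears N1, C4, C7 and C8, which bonds change, how high is the barrier and what does the transition state look like?

The forecaster thought of one event that would cleave Hb-Ha and would carry C8 from C7 onto C4. It reasoned that Hb should land on N1 and Ha on C7 in that same event. The forecaster reasoned that no catalyst and no polar partner would assist, so the cost should come mainly from breaking a strong nonpolar Hb-Ha bond and the carbon-carbon single bond C7-C8 in one transition state. The forming bonds were expected to pay back only part of that cost. The forecaster mistakenly took C4, the electron-poor end of the carbon-nitrogen double bond, to be electron-rich through its two nitrogen atoms, and argued that this would make it a poor acceptor for the migrating group. The forecaster concluded that the migration could lean on no cationic centre. The double bond at C8 should offer some stabilisation through an allyl-like arrangement, but that help was expected to stay limited. The forecaster judged uncatalysed hydrogenation of a carbon-nitrogen double bond to be very costly by itself. It thought that coupling this to a carbon-carbon reorganisation would push the barrier higher still. The forecaster concluded that the barrier would lie in the range of the strongest single-bond cleavages. For the geometry, the forecaster reasoned that C7-C8 should be strongly stretched at the transition state because that bond would have to weaken before C7 could accept a hydrogen. It expected C7-Ha to be still long with Hb-Ha partly intact. The forecaster pictured a central transition state since breaking and forming should both stand midway along the path.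

The drawn structures settle which bonds change. C4 carries N1, an amino group and C7 on the left of the arrow, and C8 sits on C7 with its methyl group and its terminal methylene. On the right, C8 is joined to C4, C7 has become a methyl group on C4, and N1 has become an amino group. Three bonds form, C7-Ha, N1-Hb and C4-C8, and two break, Hb-Ha and C7-C8, while C4-N1 drops to a single bond. The reacting atoms Ha, Hb, N1, C4, C8 and C7 form a ring of six atoms at the transition state.

The optimised saddle point has a single imaginary frequency of 1204i cm-1. Within that mode, N1-Hb makes up 37% of the stretching of the several forming and breaking bonds in the imaginary mode, and C7-Ha makes up 36% of the stretching of the several forming and breaking bonds in the imaginary mode. The carbon framework comes next, with the breaking bond showing a C7-C8 distance of 1.51 Å at the reactant end of the path and a C7-C8 distance of 2.02 Å at the transition state. The forecast of 2.05 Å for C7-C8 is 0.03 Å longer than the calculated value and counts as a hit. On the hydrogen side, the path ends with a C7-Ha distance of 1.10 Å at the product end of the path, and the saddle point has a C7-Ha distance of 1.91 Å at the transition state. The forecast of 1.40 Å for C7-Ha is 0.51 Å shorter than the calculated value. The other three forming and breaking bonds of the ring stand at an N1-Hb distance of 1.47 Å, a C4-C8 distance of 1.77 Å and an Hb-Ha distance of 0.94 Å.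

How far has each bond come? Charges are IAO charges and bond orders are Wiberg bond orders in the IAO basis, at B3LYP-D3(BJ)/def2-SVP. C7-C8 stands at 61% of its change in bond order at the transition state, and C4-C8 stands at 60% of its change in bond order. Hb-Ha stands at 40% of its change in bond order, and N1-Hb stands at 37% of its change in bond order. C7-Ha stands at 26% of its change in bond order. Over the whole set, the several forming and breaking bonds have made 45% of their change in bond order on average, with a synchronicity of 0.83 at the transition state. The blind forecast that the transition state would be central holds: this is a central transition state.

Now the energies. Energies are given in electronic energy at M06-2X/def2-TZVP//B3LYP-D3(BJ)/def2-SVP in the gas phase, unless something else is named, and a barrier is counted from the complex of the two partners. Over the whole step the calculation arrives at a -18.7 kcal/mol reaction energy in electronic energy between the minima at the two ends of the path at M06-2X/def2-TZVP//B3LYP-D3(BJ)/def2-SVP in the gas phase. What does reaching the saddle point cost each partner? The electronic distortion energy of partner B at B3LYP-D3(BJ)/def2-SVP in the gas phase, 97.2 kcal/mol, is larger than that of partner A, 8.9 kcal/mol. The 8.9 kcal/mol of electronic energy to distort partner A, the 97.2 kcal/mol of electronic energy to distort partner B and the electronic interaction energy of -14.2 kcal/mol between them add up to the barrier of 91.9 kcal/mol in electronic energy above the separated molecules at B3LYP-D3(BJ)/def2-SVP in the gas phase. A further computed value is a barrier of 98.9 kcal/mol in electronic energy above the complex of the two partners at ωB97M-V/def2-TZVP//B3LYP-D3(BJ)/def2-SVP in the gas phase. Beside it stands a barrier of 99.4 kcal/mol in electronic energy above the complex of the two partners at M06-2X/def2-TZVP//B3LYP-D3(BJ)/def2-SVP in the gas phase. The blind forecast of 85.0 kcal/mol for the barrier in electronic energy above the complex of the two partners at M06-2X/def2-TZVP//B3LYP-D3(BJ)/def2-SVP in the gas phase lies 14.4 kcal/mol under the calculated value.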